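Student: Here is a step I have to read, `CC[CH:2]=[N+:5]=[N-:3].CC[CH:4]=[S:7]>>CC[C@@H:2]1[N:5]=[N:3][C@@H:4](CC)[S:7]1`. Can you take me along its path?

Tutor: Gladly, and we will take it slowly. Start with what the drawing shows on the left. C2 carries an ethyl group and one hydrogen, and it is double-bonded to N5, which bears the formal positive charge. The terminal nitrogen N3, bonded to N5, bears the formal negative charge. In the partner, C4 also carries an ethyl group and one hydrogen, and it is double-bonded to S7. As drawn, from left to right, this step is a 1,3-dipolar cycloaddition of a diazo compound to a thiocarbonyl group.

Now the right side. C2, N5, N3, C4 and S7 make up a five-membered ring, with three of its atoms from the diazo compound and two from the thiocarbonyl group. S7 stands between the two carbons that bear the ethyl groups, and N5 stays bonded to N3. Neither N5 nor N3 has a formal charge any more. Each ethyl group stays on its carbon, and C2 and C4 each keep their hydrogen and become stereocentres. Two bonds form: C2-S7 and N3-C4. C2-N5 drops to a single bond. S7-C4 drops to a single bond.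

The drawing leaves two things open: where on the path the transition state lies, and how the two forming bonds share out their change. For those we turn to the calculation. For the numbers from here on, what follows is electronic energy at B3LYP-D3(BJ)/def2-SVP in the gas phase, with each barrier counted from the complex of the two partners, wherever nothing else is named. As for the bonds, the bond orders are of Wiberg's kind, in the IAO basis and the charges are IAO charges.

Keep your eye on the distances C2-S7 and N3-C4. 24% of the way along the stretch of the path in which the bonds change, the electronic energy at B3LYP-D3(BJ)/def2-SVP in the gas phase lies 3.2 kcal/mol above the complex of the two partners; C2-S7 measures 2.62 Å (bond order 0.18), N3-C4 measures 2.45 Å (0.18).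

Where does the transition state lie? 38% of the stretch of the path in which the bonds change lies before the transition state. The calculation finds a barrier that comes to 4.1 kcal/mol in electronic energy above the complex of the two partners at B3LYP-D3(BJ)/def2-SVP in the gas phase. Beside it stands a barrier that comes to 4.7 kcal/mol in electronic energy above the complex of the two partners at ωB97M-V/def2-TZVP//B3LYP-D3(BJ)/def2-SVP in the gas phase.

How far have the two forming bonds come at that saddle point? Early or late is judged here by the bond orders: on average the two forming bonds have come 27% of their way at the transition state (early under 40%, late over 60%), which makes it early; the place on the way, in per cent of the stretch, is a second measure.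

Do the two new bonds change together or one after the other? Along the path C2-S7 and N3-C4 change together. Along the path the bonds change in one stage.

Look once more at C2-S7 and N3-C4. 77% of the way along the stretch of the path in which the bonds change, the electronic energy at B3LYP-D3(BJ)/def2-SVP in the gas phase lies 9.8 kcal/mol below the complex of the two partners; C2-S7 measures 2.15 Å (bond order 0.76), N3-C4 measures 1.80 Å (0.75). The path goes on beyond the point at 77% of that stretch: the energy there is still 18.9 kcal/mol above the minimum at the product end of the path. The step has a -28.7 kcal/mol reaction energy in electronic energy between the minima at the two ends of the path at B3LYP-D3(BJ)/def2-SVP in the gas phase. For steps of this kind the more reliable ωB97M-V/def2-TZVP puts the reaction energy about 8 kcal/mol lower than B3LYP-D3(BJ)/def2-SVP does, which would make it about -37 kcal/mol for this step.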